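Start with what the drawing puts on and next to the reacting atoms: `C/[N:1]=[N+:3](\C)[N-:6]C(=O)C(F)(F)F.C/[CH:7]=[CH:5]/CC#N>>C[N:1]1[N:3](C)[N:6](C(=O)C(F)(F)F)[C@H:5](CC#N)[C@H:7]1C`. One partner, `C/[N:1]=[N+:3](\C)[N-:6]C(=O)C(F)(F)F`, is a chain of three nitrogens. N1 carries a methyl group and is drawn with a double bond to N3. N3, the middle nitrogen, carries a second methyl group and the formal positive charge. N6, at the other end of the chain, carries the formal negative charge and bears a trifluoroacetyl group: the carbonyl carbon is bonded directly to N6, and the trifluoromethyl group is bonded to that carbonyl carbon. The other partner, `C/[CH:7]=[CH:5]/CC#N`, is an alkene with one substituent on each carbon of the double bond. C7 carries a methyl group. C5 carries a methylene group, and that methylene bears the cyano group. Each of C5 and C7 also has one hydrogen, and the two substituents are drawn trans across the double bond.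

The step drawn here, read from left to right, is a 1,3-dipolar cycloaddition of an azimine to an alkene.

Two bonds form. N1-C7 is a new bond, joining the methyl-bearing end of the nitrogen chain to the methyl-bearing alkene carbon. N6-C5 is a new bond, joining the acylated nitrogen to the carbon with the cyanomethyl side chain. N1-N3 drops to a single bond, and C7-C5 drops to a single bond. N3-N6 is drawn as a single bond on both sides. The drawn product, `C[C@@H:7]1[C@@H:5](CC#N)[N:6](C(=O)C(F)(F)F)[N:3](C)[N:1]1C`, carries no formal charges. It is a saturated ring of five members, three nitrogens in a row and two carbons: read around it from N1, the atoms are N3, N6, C5 and C7, and C7 is bonded back to N1. Each group stays on its own atom: methyl on N1, methyl on N3, trifluoroacetyl on N6, cyanomethyl on C5 and methyl on C7. C5 and C7 are drawn with a defined configuration. The transition state is exo, and at the saddle point the reacting atoms N1, N3, N6, C5 and C7 form a ring of five atoms.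

Counted from the complex of the two partners, the energies are electronic, at B3LYP-D3(BJ)/def2-SVP in the gas phase; how far a bond has come is measured by the share made of its change in Wiberg bond order from end to end of the path. The step has a barrier of 15.8 kcal/mol and a reaction energy of -30.1 kcal/mol. At the saddle point N1-C7 measures 2.03 Å (bond order 0.46) and N6-C5 measures 2.10 Å (bond order 0.38). At the saddle point the two forming bonds have come 43% of their way on the mean; its class, 45 steps computed alike, has a median of 39%, with eight of ten from 35% to 41%: this step lies over the upper end of that span. Up to a reaction energy of -26.9 kcal/mol, their median, these steps make up the more downhill half, with saddle points at a median of 38%; the other half at 40%: in this class the bonds have come less far at the saddle points of the more downhill steps; this step is of the more downhill half. Beside two other classes computed alike, from the most downhill on, each with its median reaction energy and the median of how far the bonds have come at its saddle points: 149 steps of the kind a 1,3-dipolar cycloaddition of a nitrile imine to an alkyne: -107.9 kcal/mol, 15%; this step's own class, 45 steps: -26.9 kcal/mol, 39%; 58 steps of the kind a 1,5-electrocyclisation of a vinyldiazo compound to a 3H-pyrazole: -2.4 kcal/mol, 41%. A next step of this step's class has 4 points to allow for around the class's median: eight of ten or more of its steps keep within that; less far the more downhill that next step is. At the more reliable ωB97M-V/def2-TZVP the median reaction energy for the 1,5-electrocyclisation of a vinyldiazo compound to a 3H-pyrazole would be about -9 kcal/mol in place of -2.4 kcal/mol.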